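The forecaster could see the drawn structures, the bonds that change, the level, the medium and the question asked, but it could see no number of any calculation. The reaction as drawn is `CC[C:9]#[N+:5][N-:7]C.CC(=O)[C:2](C)=[CH2:1]>>CC[C:9]1=[N:5][N:7](C)[CH2:1][C@@:2]1(C)C(C)=O`. As drawn, from left to right, this step is a 1,3-dipolar cycloaddition of a nitrile imine to an alkene. Partner A is `CC[C:9]#[N+:5][N-:7]C`, which bears N5, N7 and C9, and partner B is `[CH2:1]=[C:2](C)C(C)=O`, which bears C1 and C2.

Read off the drawing, C9 carries an ethyl group and stands at one end of a chain of three atoms, C9, N5 and N7, and N7 carries a methyl group at the other end. In partner B, C1 is the methylene end of the carbon-carbon double bond, and C2 carries a methyl group and an acetyl group. Two bonds form, C9-C2 and N7-C1, and they tie the ends of the chain to the two alkene carbons. A ring of five atoms closes in the product, running C9, N5, N7, C1, C2, and C2 becomes a quaternary centre. C2-C1 drops to a single bond, and C9-N5 drops from a triple to a double bond.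

The forecaster reasoned that the ethyl group on C9 would have to approach a carbon already bearing two substituents, so it expected the C9-C2 contact to stay long at the transition state. It reasoned that the N7-C1 contact should be the shorter one, because the acetyl group should make the methylene carbon C1 electrophilic. The forecaster thought that a reactive nitrile imine and a strongly exothermic ring closure should hold the barrier down even with a quaternary centre forming at C2. The forecaster concluded that the transition state should lie early, because the reaction should run strongly downhill and both new bonds should still be long there.

The optimised transition state has a single imaginary frequency of 297i cm-1, and the path has a single stage. Of the stretching of the two forming bonds in the imaginary mode, C9-C2 makes up 49%. The carbon-carbon contact comes out with C9-C2 at 1.55 Å at the product end of the path and C9-C2 at 2.43 Å at the transition state. The forecast of 2.45 Å for C9-C2 turned out 0.02 Å too long, which counts as a hit. The nitrogen-carbon contact has N7-C1 at 1.46 Å at the product end of the path and N7-C1 at 2.26 Å at the transition state. The forecast of 2.20 Å for N7-C1 turned out 0.06 Å too short, which counts as a hit.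

Lengths alone leave open how much bonding each contact carries, and for that a measure of bonding is needed: bond orders are Wiberg bond orders in the IAO basis and charges are IAO charges, at B3LYP-D3(BJ)/def2-SVP. The two new contacts show a C9-C2 bond order of 0.18 at the transition state and an N7-C1 bond order of 0.28. The bonds already present in the partners show a C9-N5 bond order of 2.12, a C2-C1 bond order of 1.58 and an N5-N7 bond order of 1.40. Measured against both ends of the path, C9-C2 stands at 18% of its change in bond order, and N7-C1 stands at 27% of its change in bond order. On average the two forming bonds stand at 23% of their change in bond order. As for the position of this structure on the path, the blind forecast that the transition state would be early holds: the transition state is early.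

The frontier orbitals of the separate partners come next, with the HOMO of partner A at -5.7 eV at B3LYP-D3(BJ)/def2-SVP and the LUMO of partner B at -1.6 eV at B3LYP-D3(BJ)/def2-SVP on one side and the HOMO of partner B at -6.9 eV at B3LYP-D3(BJ)/def2-SVP and the LUMO of partner A at -0.2 eV at B3LYP-D3(BJ)/def2-SVP on the other. The gap from the HOMO of partner B to the LUMO of partner A at B3LYP-D3(BJ)/def2-SVP, 6.7 eV, is larger than the gap from the HOMO of partner A to the LUMO of partner B at B3LYP-D3(BJ)/def2-SVP, 4.1 eV. Between the partners, partner A has given up 0.14 e of charge at the transition state, and partner B has taken up 0.14 e of charge at the transition state.

What remains is the energy of the step. Unless something else is named, an energy here is an electronic energy at ωB97M-V/def2-TZVP on geometries from B3LYP-D3(BJ)/def2-SVP in the gas phase and a barrier is counted from the separated molecules. Bending the two molecules comes first in that account, and the electronic distortion energy of partner A at B3LYP-D3(BJ)/def2-SVP in the gas phase, 11.3 kcal/mol, is larger than that of partner B, 3.6 kcal/mol. Against this cost stands an electronic interaction energy of -18.8 kcal/mol between the two distorted partners at the transition state at B3LYP-D3(BJ)/def2-SVP in the gas phase. Over the whole step the calculation has a reaction energy of -68.5 kcal/mol at ωB97M-V/def2-TZVP//B3LYP-D3(BJ)/def2-SVP in the gas phase, in electronic energy, between the separate, relaxed molecules of the two sides. For the climb to the transition state it then gives a 6.6 kcal/mol barrier at ωB97M-V/def2-TZVP//B3LYP-D3(BJ)/def2-SVP in the gas phase, in electronic energy, above the complex of the two partners. Last stands a 0.2 kcal/mol barrier at ωB97M-V/def2-TZVP//B3LYP-D3(BJ)/def2-SVP in the gas phase, in electronic energy, above the separated molecules. The blind forecast of 12.0 kcal/mol for the barrier in electronic energy above the separated molecules at ωB97M-V/def2-TZVP//B3LYP-D3(BJ)/def2-SVP in the gas phase turned out 11.8 kcal/mol too high.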